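What bonds have to be made and broken when `FC(F)(F)c1cccc(/[CH:2]=[CH:8]/[CH2:9][N:5]=[N+:6]=[N-:1])c1>>FC(F)(F)c1cccc([C@@H:2]([N:1]=[N+:6]=[N-:5])[CH:8]=[CH2:9])c1` runs from left to right, and how high is the barrier?

N1-C2 has to be made and N5-C9 has to be broken. As drawn, from left to right, this step is a [3,3]-sigmatropic shift of an allylic azide (Winstein rearrangement).

The reactant is an azide on a three-carbon chain. C9 is a methylene carbon, and it carries the azide through N5. N6 is the central nitrogen of that azide, and N1 is its terminal nitrogen, which bears the formal negative charge. C9 is bonded to C8, which carries one hydrogen, and C8 is joined by a trans double bond to C2. C2 carries one hydrogen and a benzene ring, and that ring has a trifluoromethyl group meta to C2. Count along the chain C2, C8, C9, N5, N6, N1: that makes six atoms, and the two that have to bond, C2 and N1, are its two ends.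

In the product, N1-C2 is the new bond. C2 bears the azide through N1, beside its hydrogen and the benzene ring, and it is a stereocentre, drawn as one enantiomer. C9-C8 rises to a double bond, which makes C9 a terminal methylene, and C8-C2 drops to a single bond. N5 is the terminal nitrogen of the azide here and bears the formal negative charge.

Measured from the reactant at its lowest located minimum, the two barriers share one level, B3LYP-D3(BJ)/def2-SVP in the gas phase, which also gave geometries and harmonic frequencies; in this class one molecule passes through the saddle point. To the electronic barrier is added the change in zero-point energy, the energy that a molecule's vibrations keep even at absolute zero. This step's barrier: 25.6 kcal/mol in electronic energy, 24.2 kcal/mol with zero-point energy; the correction is -1.4 kcal/mol. 71 of this class's steps give a median correction of -1.4 kcal/mol; their middle four fifths span -1.6 kcal/mol to -1.1 kcal/mol; the step told here lies inside that range. With 1.4 kcal/mol taken off, the electronic barrier met the barrier with zero-point energy within 0.3 kcal/mol in at least four of five counted steps; the same serves for a further step of the class. Here: 25.6 kcal/mol less 1.4 kcal/mol leaves 24.2 kcal/mol, against 24.2 kcal/mol computed: 0.0 kcal/mol apart, inside the margin.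

How often such an estimate holds was counted on some computed cases of the class; for further cases it may hold less often.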